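`[Rh+2:1]<-1<-2<-3<-4(<-[n:6]5c(-c6cccc[cH:5]6)c6cc(ccc6[nH]c5=O)-c5cncnc5)(<-[c]5(C)[c]4([c-]1(C)[c]3([c]25C)C)C)[O:4]C(=[O:3])C(C)(C)C>>[Rh+2:1]<-1<-2<-3<-45(<-[n:6]6c(c7cc(-c8cncnc8)ccc7[nH]c6=O)-c6[c:5]5cccc6)(<-[c]5([c]4([c]1(C)[c]3([c-]52C)C)C)C)<-[O:4]=C(C(C)(C)C)[OH:3]`

Start at the far end of this drawing, at the pyrimidine ring. It hangs on a fused benzene ring, and that ring shares an edge with a six-membered lactam ring holding a carbonyl and N6. The carbon beside N6 carries a phenyl ring, whose ortho carbon C5 holds H5. From N6 you arrive at Rh1. What else sits on the metal? At the start Rh1 holds pentamethylcyclopentadienyl and pivalate. O4 is the pivalate oxygen attached to the metal, and O3 is the carbonyl oxygen of the same group. In kind, the step is a metalation of an aromatic carbon by rhodium, with the proton passed to a bound carboxylate. As drawn, Rh1-C5 and H5-O3 form, and C5-H5 breaks. The energies and geometries stem from OrbMol v2, a neural network potential. The system holds a single positive charge in all, with no counterion. Opening the carboxylate chelate comes before this step and is not in the barrier.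

The forecaster, given the structures, the kind of step and a remark on the starting form and no number, judged the arrangement already well organised, with O3 free and pointing toward H5, and chose a concerted, six-membered proton shift with metalation over oxidative insertion. The main costs, the forecaster reasoned, were turning the aryl ring toward the plane of the heterocycle and pushing C5 into a crowded pocket, with the lactam carbonyl beside N6 and the ring methyl groups adding strain. Against these stood a cationic metal that made C5-H5 more acidic, an alkyl group that made O3 a somewhat stronger base, and the tight electrostatic contact that a gas-phase charge favours, and together they suggested a moderate barrier. The saddle point was pictured as fairly late in proton transfer, with the metal-carbon contact still long. For the overall energy, the forecaster weighed a strong metal-aryl bond and a five-membered chelate against an anionic oxygen donor giving way to a weakly held neutral acid. A hydrogen bond from the new hydroxyl was thought able to offset part of that loss, and the forecast settled on a step close to thermoneutral, slightly uphill.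

Now turn to the calculation. OrbMol v2 imitates ωB97M-V/def2-TZVPD; a small network taught at this level on similar steps corrected its electronic energies. How high is the climb? Barriers count from the first minimum, in gas-phase electronic energy. The path crosses a 9.4 kcal/mol barrier. The path was followed from one starting conformer. The guess for the barrier, 15.0 kcal/mol, turned out 5.6 kcal/mol too high. Counted from the start, the final form is 3.9 kcal/mol lower, and you pay 13.3 kcal/mol for the reverse step. The guess for the end minus the start, 2.0 kcal/mol, lay 5.9 kcal/mol too high. Zero-point energy is left out of the electronic energies, while a hydrogen moves in this step.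

What happens between the metal and the carbon? At the saddle point Rh1-C5 measures 2.25 Å; it is 2.72 Å in the first minimum and 2.05 Å in the second minimum. For Rh1-C5 at the transition state the guess, 2.25 Å, equals what was computed. And where does the proton stand? C5-H5 is 1.09 Å in the first minimum and 1.35 Å in the transition state. The forecast of 1.33 Å for C5-H5 at the saddle point was 0.02 Å too short. At the saddle point H5-O3 is 1.30 Å, in the second minimum 0.98 Å. The angle C5-H5-O3 is 162° at the saddle. Now look at the atoms that stay on the metal. At the transition state Rh1-O4 stands at 2.10 Å; it is 2.04 Å in the first minimum and 2.17 Å in the second minimum, and Rh1-N6 is 2.12 Å in the first minimum, 2.11 Å at the saddle and 2.10 Å in the second minimum. Finally, at the transition state the angle N6-Rh1-C5 is 76°, in the second minimum 77°, and the angle O4-Rh1-C5 measures 100° at the transition state.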